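The case under discussion is `C(CC[N:8]([C@@]12C[C@@]3(C)C[C@@H](C1)c1c(cccc1)[C@@H](C2)C3)C)[CH2:7][Br:4]>>C[C@@]12C[C@@H]3c4c(cccc4)[C@@H](C[C@]([N+:8]4([CH2:7]CCC4)C)(C1)C3)C2.[Br-:4]`. The forecaster thought of charge before anything else: a neutral amine should give an ion pair here. As drawn, the step is a ring closure in which an amine expels bromide from its own chain. The chain on N8 has four carbons, and Br4 stands on its terminal carbon, C7. N8-C7 is the new bond, and C7-Br4 breaks.

In the gas phase nothing would stabilise the ammonium and bromide charges, and the forecaster reasoned that the transition state should be late. Two things should ease the barrier. The forecaster argued that the chain should hold N8 close to C7, and that bromide should stay within electrostatic reach of the growing positive charge. It reasoned that three alkyl groups should make N8 electron-rich, and that the cage should help to disperse positive charge.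

Other factors should work the opposite way. The forecaster judged that a four-coordinate nitrogen at the cage bridgehead should cost energy. The ring closure should also bend the approach at C7 away from a straight line, at some further cost. The forecaster pictured a reactant with its chain curled toward C7, and that should spare the barrier much of the cost of bringing the two ends together. The forecaster concluded that these factors should balance into a single figure for the barrier. It reasoned that lateness should show in a strongly stretched C7-Br4, and that N8-C7 should be fairly advanced while remaining longer than in the product.

Behind energies and coordinates stands OrbMol v2, which is a neural network potential. Counting starts at the path's first minimum, with gas-phase electronic energy.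

The energy comes first, and the calculation yields a barrier that comes to 25.3 kcal/mol. The blind forecast of 25.0 kcal/mol for the barrier was 0.3 kcal/mol too low. For the step as a whole there is a reaction energy that comes to 2.8 kcal/mol between the path's two minima, the products lying together as an ion pair. The path was traced from one starting conformer.

The geometry of the two changing bonds remains. Bond orders are Wiberg values, computed with GFN2-xTB. The computed values are N8-C7 with a bond order of 0.36 at the transition state and C7-Br4 with a bond order of 0.51. The optimised structures give N8-C7 at 1.54 Å at the path's end, against an N8-C7 distance of 2.02 Å in the transition structure. The forecast of 2.05 Å for N8-C7 lay 0.03 Å too long. The leaving bromide comes next, with C7-Br4 measuring 1.95 Å in the path's first minimum and a C7-Br4 distance of 2.55 Å in the transition structure. The guess of 2.52 Å for C7-Br4 came out 0.03 Å too short. The potential was built to copy ωB97M-V with def2-TZVPD. The reaction energy is uphill only because nothing solvates the ions in the gas phase: in a polar solvent such a ring closure runs downhill, to the ammonium salt.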